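`N#C[C:5]([CH:8]=[C:9]=N)=[CH2:6].[H][H]`

On seeing the structures, the forecaster pictured dihydrogen adding across the two ends of the chain C6, C5, C8, C9 in one concerted move. A quick read of the drawing goes with that. C6 is the methylene end, C5 carries the cyano group, C8 is the methine carbon, and C9 sits cumulated between C8 and the nitrogen. Two bonds form, C6-Ha and C9-Hb, and Hb-Ha breaks. C8-C9 drops to a single bond, C6-C5 drops to a single bond, and C5-C8 rises to a double bond. The reacting atoms form a ring of six atoms at the transition state.

The forecaster reasoned that this would be a thermally allowed group transfer. It reasoned that the main cost would be cleaving the strong, nonpolar Hb-Ha bond. The cyano group on C5 and the nitrogen on C9 should help a little by polarising the chain. Relief of the cumulated unit and the exothermicity of adding hydrogen should also trim the barrier. The forecaster judged that these aids would reduce the cost of the cleavage and would not remove it.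

For the shape of the saddle point, the forecaster judged that the need to stretch Hb-Ha would keep the transition state central. The forecaster expected C9 to be electrophilic and to bind the hydride-like end of the splitting molecule. The C9-Hb bond should therefore be the shorter of the two new bonds. The C6-Ha bond should be the longer one, with a proton-like hydrogen arriving there.

Now the calculation, and names for the two molecules. Partner A is `[H][H]`, which bears Hb and Ha, and partner B is `[CH2:6]=[C:5](C#N)[CH:8]=[C:9]=N`, which bears C5, C6, C8 and C9. Frontier orbitals across the pair: the gap from the HOMO of partner A to the LUMO of partner B at B3LYP-D3(BJ)/def2-SVP, 9.7 eV, is larger than the gap from the HOMO of partner B to the LUMO of partner A at B3LYP-D3(BJ)/def2-SVP, 8.4 eV.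

Next the energies, with one convention for all of them: barriers are counted from the separated molecules; unless something else is named they are given in electronic energy, in the gas phase, at ωB97M-V/def2-TZVP//B3LYP-D3(BJ)/def2-SVP. The energy spent at the saddle point splits by molecule. The 6.8 kcal/mol of electronic energy to distort partner A, the 26.3 kcal/mol of electronic energy to distort partner B and the electronic interaction energy of -5.9 kcal/mol between them add up to the barrier of 27.2 kcal/mol in electronic energy above the separated molecules at B3LYP-D3(BJ)/def2-SVP in the gas phase. At this level, the forecast that cleaving Hb-Ha would be the main cost does not hold: distorting partner B costs more. The height to remember for this step is a 32.7 kcal/mol barrier in electronic energy above the separated molecules at ωB97M-V/def2-TZVP//B3LYP-D3(BJ)/def2-SVP in the gas phase. The blind forecast of 38.0 kcal/mol for the barrier in electronic energy above the separated molecules at ωB97M-V/def2-TZVP//B3LYP-D3(BJ)/def2-SVP in the gas phase was 5.3 kcal/mol too high.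

On to the geometry, beginning with the molecule that gets cleaved. The optimised path has an Hb-Ha distance of 0.76 Å at the reactant end of the path, and the saddle point has an Hb-Ha distance of 0.91 Å at the transition state.

The carbon end with the nitrogen comes next, where the calculation has a C9-Hb distance of 1.60 Å. The forecast of 1.45 Å for C9-Hb was 0.15 Å too short.

At the methylene end the structure shows a C6-Ha distance of 1.64 Å. The forecast of 1.65 Å for C6-Ha was 0.01 Å too long, which counts as a hit.

Set against each other, C9-Hb at the transition state, 1.60 Å, is shorter than C6-Ha, 1.64 Å.

Last question: how far along is everything at the saddle point? By bond order is meant the Wiberg bond order in the IAO basis, by charge the IAO charge, at B3LYP-D3(BJ)/def2-SVP. For the two new bonds, the bond order of C6-Ha at the transition state, 0.30, and that of C9-Hb, 0.30, are about the same. The pair has a synchronicity of 0.91 at the transition state. In terms of progress, C6-Ha has covered 32% of the way to its product bond order at the transition state, C9-Hb has covered 33% of the way to its product bond order, and Hb-Ha has covered 42% of the way to its product bond order. Over the whole set, the three forming and breaking bonds have made 36% of their change in bond order on average. The blind forecast that the transition state would be central does not hold: this is an early transition state.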